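Let us start with what is drawn. The dipole `CCOC(=O)[C:9]#[N+:6][O-:7]` carries an ethyl ester group directly on C9, and C9 is joined to N6, which bears the formal positive charge, with the negative one on O7. The alkene `[CH2:8]=[CH:3]SC` has a methylthio group on C3, while C8 is an unsubstituted methylene end. In the same step C9-C8 forms and O7-C3 forms, so a ring closes and we arrive at `CCOC(=O)C1=NO[C@H](SC)C1`, where the sulfur group stands on the carbon next to the ring oxygen.

What would one expect from these structures alone? The forecaster reasoned that the ester makes the dipole the electron-poor partner. It reasoned that the sulfur lone pair pushes electron density toward the terminal alkene carbon. The two partners were thought to complement each other, so the forecaster expected a barrier at the low end for cycloadditions of this family. For the reaction energy the forecaster argued that two pi bonds would be traded for two sigma bonds in an unstrained ring, and it expected the step to release a great deal of energy.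

Now we need a convention: barriers are counted from the separated molecules; unless something else is named they are given in electronic energy, in the gas phase, at ωB97M-V/def2-TZVP//B3LYP-D3(BJ)/def2-SVP. With that fixed, we write on the board a barrier in electronic energy above the separated molecules at ωB97M-V/def2-TZVP//B3LYP-D3(BJ)/def2-SVP in the gas phase that comes to 8.6 kcal/mol. On the height of the saddle point, the blind forecast of 11.0 kcal/mol for the barrier in electronic energy above the separated molecules at ωB97M-V/def2-TZVP//B3LYP-D3(BJ)/def2-SVP in the gas phase was 2.4 kcal/mol too high. The blind forecast of -45.0 kcal/mol for the reaction energy in electronic energy between the separate, relaxed molecules of the two sides at ωB97M-V/def2-TZVP//B3LYP-D3(BJ)/def2-SVP in the gas phase was 9.9 kcal/mol too high.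

We now walk through the kinds of energy, one at a time. With the vibrational ground state included, going from electronic energy to electronic energy with zero-point energy at B3LYP-D3(BJ)/def2-SVP in the gas phase moves the barrier, counted from the separated molecules, by 0.8 kcal/mol, which counts as about the same. For the next kind, going from electronic energy to enthalpy at B3LYP-D3(BJ)/def2-SVP in the gas phase moves the barrier, counted from the separated molecules, by 0.3 kcal/mol, which counts as about the same. The free energy of activation is the difference in Gibbs energy between the saddle point and the starting molecules, thermal and entropic terms included, at a stated standard state. For it, going from electronic energy to free energy (harmonic, 1 atm) at B3LYP-D3(BJ)/def2-SVP in the gas phase raises the barrier, counted from the separated molecules, by 13.5 kcal/mol. With the other treatment of the soft vibrations we have a barrier in free energy (low modes after Grimme, 1 atm) above the separated molecules at ωB97M-V/def2-TZVP//B3LYP-D3(BJ)/def2-SVP in the gas phase that comes to 22.7 kcal/mol. Changing the standard state, we obtain a barrier in free energy (harmonic, 1 M) above the separated molecules at ωB97M-V/def2-TZVP//B3LYP-D3(BJ)/def2-SVP in the gas phase that comes to 20.2 kcal/mol.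

The remaining thing to vary is the method, with the structures untouched: on the geometries optimised at B3LYP-D3(BJ)/def2-SVP, the saddle point's and those of the minima on both sides, the barrier in electronic energy above the separated molecules in the gas phase comes to 2.6 kcal/mol at B3LYP-D3(BJ)/def2-SVP, 7.7 kcal/mol at B3LYP/6-31G(d), 10.2 kcal/mol at M06-2X/def2-TZVP, 10.2 kcal/mol at ωB97X-D/def2-TZVP and 8.6 kcal/mol at ωB97M-V/def2-TZVP.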